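In `CN(C)C(=O)[CH2:9][C:7](=O)[N-:4][N+:5](C)(C)C>>CN(C)C(=O)[CH2:9][N:4]=[C:7]=O.C[N:5](C)C`, the bond to be made is C9-N4 and the bonds to be broken are C9-C7 and N4-N5. The step drawn here, read from left to right, is a Curtius-type rearrangement of an N-acyl aminimide, the carbon group passing from the acyl carbon to nitrogen as the tertiary amine leaves. The reactant is a single molecule that carries two formal charges: N4 is negative and N5 is positive. N5 bears three methyl groups and is bonded to N4. The other neighbour of N4 is the acyl carbon C7, which bears a doubly bonded oxygen and the methylene carbon C9. C9 carries two hydrogens and is bonded on its other side to the carbonyl carbon of a dimethylamide group. Two neutral molecules stand on the right. One is an isocyanate, in which C9 bears N4 in place of C7 and C7-N4 rises to a double bond; C7 now stands between N4 and the oxygen, doubly bonded to each. The other is trimethylamine, formed from N5 and its three methyl groups. Barriers from the reactant at its lowest located minimum, in electronic energy, in the gas phase, on geometries optimised at B3LYP-D3(BJ)/def2-SVP. At M06-2X/def2-TZVP this step's barrier is 40.7 kcal/mol, at ωB97M-V/def2-TZVP 40.0 kcal/mol: a move by -0.7 kcal/mol. In its class the 33 steps computed alike have a median move of -0.7 kcal/mol; eight of ten are found in the span from -0.8 kcal/mol to -0.3 kcal/mol: this step lies inside that span. Add the class's median to a barrier at M06-2X/def2-TZVP: in eight of ten or more of these steps the sum lay within 0.4 kcal/mol of the barrier at ωB97M-V/def2-TZVP; on a next step of the class allow for as much. Taken as it is, this step's barrier at M06-2X/def2-TZVP misses the one at ωB97M-V/def2-TZVP by 0.7 kcal/mol; the sum comes to 40.0 kcal/mol with the median, 0.0 kcal/mol away: within the allowance. This step belongs to the 33 steps counted.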